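Of the bonds that have to change in this step, which one has travelled furthest by the time we stand at the saddle point? Let us put the reaction on the board: `COC[C:5]#[C:1][CH2:3][B:8]1OCCO1.FC(F)(F)[CH:9]=[O:6]>>COC[C:5](=[C:1]=[CH2:3])[C@H:9](C(F)(F)F)[O:6][B:8]1OCCO1`. As drawn, from left to right, this step is a propargylboration of an aldehyde, in which the far end of the triple bond takes the carbonyl carbon over a ring of six. Partner A is `COC[C:5]#[C:1][CH2:3][B:8]1OCCO1`, which bears C1, C3, C5 and B8, and partner B is `[O:6]=[CH:9]C(F)(F)F`, which bears O6 and C9.

Now we read the drawing. In partner A, C3 is a methylene carbon that holds boron, and B8 is part of a ring of five with two oxygens. C1 and C5 are joined by the triple bond, and C5 carries a methoxymethyl group. In partner B, the carbonyl carbon C9 bears a trifluoromethyl group and a hydrogen. Across the arrow, C5-C9 forms, B8-O6 forms, and C3-B8 breaks. O6-C9 drops to a single bond, C1-C3 rises to a double bond, and C5-C1 is drawn as a double bond in the product. Boron moves from carbon to oxygen, and a new carbon-carbon bond closes at the other end of the chain. How far has each bond got, which partner gives electrons, and what does the bending cost?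

We go to the transition state, where B8, C3, C1, C5, C9 and O6 form a ring of six atoms. The optimised structure has C5-C9 at 2.31 Å and B8-O6 at 1.57 Å and C3-B8 at 1.71 Å at the transition state. To put the bonds on one scale, we turn to bond orders: bond orders are Wiberg bond orders in the IAO basis and charges are IAO charges, at B3LYP-D3(BJ)/def2-SVP. B8-O6 has covered 58% of the way to its product bond order at the transition state, while C5-C9 has covered 25% of the way to its product bond order. C3-B8 has covered 24% of the way to its product bond order. That brings us back to our opening question: at the transition state, C5-C9 is less advanced than B8-O6, and B8-O6 is further along than C3-B8 at the transition state. Along the path C3-B8 lags behind B8-O6. The path runs in two stages through a single transition state, with no minimum between them. Where does this point lie between the two ends? On average the three forming and breaking bonds stand at 36% of their change in bond order at the transition state, and the saddle point is early.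

Which partner gives electrons? We look at the frontier orbitals: the gap from the HOMO of partner A to the LUMO of partner B at B3LYP-D3(BJ)/def2-SVP, 4.5 eV, is smaller than the gap from the HOMO of partner B to the LUMO of partner A at B3LYP-D3(BJ)/def2-SVP, 9.2 eV. Then we count charge: partner A has taken up 0.05 e of charge at the transition state, and partner B has given up 0.05 e of charge at the transition state.

How high is the climb? For the energies, unless something else is named, barriers are counted from the separated molecules and given in electronic energy, in the gas phase, at ωB97M-V/def2-TZVP//B3LYP-D3(BJ)/def2-SVP. For this step the calculation gives a 4.2 kcal/mol barrier at ωB97M-V/def2-TZVP//B3LYP-D3(BJ)/def2-SVP in the gas phase, in electronic energy, above the separated molecules. What does the bending cost each partner? The electronic distortion energy of partner A at B3LYP-D3(BJ)/def2-SVP in the gas phase, 32.4 kcal/mol, is larger than that of partner B, 9.1 kcal/mol. What do the partners get back on contact? The calculation finds an electronic interaction energy of -44.0 kcal/mol between the two distorted partners at the transition state at B3LYP-D3(BJ)/def2-SVP in the gas phase. Where does the step end? We close the board with a -51.5 kcal/mol reaction energy at ωB97M-V/def2-TZVP//B3LYP-D3(BJ)/def2-SVP in the gas phase, in electronic energy, between the separate, relaxed molecules of the two sides.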